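Student: If a paper quotes one barrier for this ring opening, how much does that number depend on the level at which it was obtained?

Tutor: Begin with the ring in which the bonds change. In the reactant `C[C:8]1=[C:4](O)[C:2](C)(O)[C:7]1=O` the carbons C2, C4, C8 and C7 make up a four-membered ring. C2 carries a methyl group and a hydroxyl group, C4 carries a hydroxyl group, C8 carries a methyl group, and C7 is the carbonyl carbon. Compare this with the product `C[C:8](=[C:7]=O)/[C:4](O)=[C:2](\C)O`, which is an open chain. The bond C2-C7 breaks. The bond C2-C4 rises to a double bond, C4-C8 drops to a single bond, and C7-C8 rises to a double bond, so C7 ends up doubly bonded both to C8 and to its oxygen. At the saddle point the reacting atoms form a ring of four atoms.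

Now to your question. The saddle point and the minima on both sides of it were optimised at one level, and every other level is a single point on those structures. Before any energy, the convention: energies are given in electronic energy at B3LYP-D3(BJ)/def2-SVP in the gas phase, unless something else is named, and a barrier is counted from the minimum at the reactant end of the path.

How high is the climb at the level that found the structures? The calculation gives a barrier of 23.6 kcal/mol in electronic energy above the minimum at the reactant end of the path at B3LYP-D3(BJ)/def2-SVP in the gas phase. How do the two ends of the path compare there? The calculation gives a reaction energy of 1.9 kcal/mol in electronic energy between the minima at the two ends of the path at B3LYP-D3(BJ)/def2-SVP in the gas phase.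

What happens when the dispersion term is left out? For the opening of the ring the calculation then gives a barrier of 24.2 kcal/mol in electronic energy above the minimum at the reactant end of the path at B3LYP/def2-SVP//B3LYP-D3(BJ)/def2-SVP in the gas phase, and for the two ends a reaction energy of 2.4 kcal/mol in electronic energy between the minima at the two ends of the path at B3LYP/def2-SVP//B3LYP-D3(BJ)/def2-SVP in the gas phase. As for the term itself, at B3LYP-D3(BJ)/def2-SVP, in electronic energy, the D3(BJ) dispersion term moves the barrier, counted from the minimum at the reactant end of the path, by 0.6 kcal/mol, which counts as about the same.

What does the third level say of the same structures? Here the calculation gives a barrier of 28.3 kcal/mol in electronic energy above the minimum at the reactant end of the path at ωB97M-V/def2-TZVP//B3LYP-D3(BJ)/def2-SVP in the gas phase, and between the ends of the path it gives a reaction energy of 4.8 kcal/mol in electronic energy between the minima at the two ends of the path at ωB97M-V/def2-TZVP//B3LYP-D3(BJ)/def2-SVP in the gas phase. Set against the level of the structures, going from B3LYP-D3(BJ)/def2-SVP to ωB97M-V/def2-TZVP//B3LYP-D3(BJ)/def2-SVP, in electronic energy in the gas phase, raises the barrier, counted from the minimum at the reactant end of the path, by 4.6 kcal/mol.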